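`Fc1cc(F)cc([C@:4]23[CH:10]=[CH:6][C@H:9]([CH:2]=[CH:1]2)[CH2:5][CH2:3]3)c1`

The bridgehead C4 of `Fc1cc(F)cc([C@:4]23[CH:10]=[CH:6][C@H:9]([CH:2]=[CH:1]2)[CH2:5][CH2:3]3)c1` bears a difluorophenyl ring, and the opposite bridgehead C9 bears a hydrogen atom. Both fluorine atoms stand on that aryl ring, and no reacting atom carries one. Three bridges join C4 to C9: the saturated bridge through the methylene ends C3 and C5, and two unsaturated bridges holding the double bonds C10-C6 and C2-C1. The reaction is drawn as `Fc1cc(F)cc([C@:4]23[CH:10]=[CH:6][C@H:9]([CH:2]=[CH:1]2)[CH2:5][CH2:3]3)c1>>Fc1cc(F)cc(-[c:4]2[cH:10][cH:6][cH:9][cH:2][cH:1]2)c1.[CH2:5]=[CH2:3]`. The step drawn here, read from left to right, is a retro-Diels-Alder loss of an alkene from a bicyclooctadiene to an arene. C4-C3 and C9-C5 break, and C5-C3 rises to a double bond, so C3 and C5 leave as ethylene. The six carbons C1, C2, C4, C6, C9 and C10 remain as a benzene ring bearing the difluorophenyl group at C4.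

From the structures, the forecaster expected two features to lower the barrier. The forecaster reasoned that the six ring carbons would already feel the gain of the new benzene ring at the transition state. The forecaster argued that the aryl group should stabilise radical or allylic character developing at C4. The forecaster judged that the remote fluorine atoms should change the barrier only slightly. The forecaster expected the electronic energy to fall clearly over the step, and it reasoned that the new ring would outweigh the loss of two sigma bonds.

How high the saddle point lies is the next question. Energies are given in electronic energy at ωB97M-V/def2-TZVP//B3LYP-D3(BJ)/def2-SVP in the gas phase, unless something else is named, and a barrier is counted from the reactant at its lowest located minimum. The calculation gives a 34.1 kcal/mol barrier in electronic energy above the reactant at its lowest located minimum at ωB97M-V/def2-TZVP//B3LYP-D3(BJ)/def2-SVP in the gas phase. The blind forecast of 28.0 kcal/mol for the barrier in electronic energy above the reactant at its lowest located minimum at ωB97M-V/def2-TZVP//B3LYP-D3(BJ)/def2-SVP in the gas phase came out 6.1 kcal/mol too low.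

That figure is one of several for the same saddle point. Zero-point energy is the vibrational energy that a molecule keeps even in its lowest vibrational state. With this term, the barrier comes out as a 31.6 kcal/mol barrier in electronic energy with zero-point energy above the reactant at its lowest located minimum at ωB97M-V/def2-TZVP//B3LYP-D3(BJ)/def2-SVP in the gas phase. Going from electronic energy to electronic energy with zero-point energy at B3LYP-D3(BJ)/def2-SVP in the gas phase lowers the barrier, counted from the reactant at its lowest located minimum, by 2.5 kcal/mol. Enthalpy brings a 32.0 kcal/mol barrier in enthalpy above the reactant at its lowest located minimum at ωB97M-V/def2-TZVP//B3LYP-D3(BJ)/def2-SVP in the gas phase. Going from electronic energy to enthalpy at B3LYP-D3(BJ)/def2-SVP in the gas phase lowers the barrier, counted from the reactant at its lowest located minimum, by 2.2 kcal/mol. Free energy comes next, with a 31.0 kcal/mol barrier in free energy (harmonic, 1 atm) above the reactant at its lowest located minimum at ωB97M-V/def2-TZVP//B3LYP-D3(BJ)/def2-SVP in the gas phase. Going from electronic energy to free energy (harmonic, 1 atm) at B3LYP-D3(BJ)/def2-SVP in the gas phase lowers the barrier, counted from the reactant at its lowest located minimum, by 3.1 kcal/mol. The treatment of low modes gives a 31.2 kcal/mol barrier in free energy (low modes after Grimme, 1 atm) above the reactant at its lowest located minimum at ωB97M-V/def2-TZVP//B3LYP-D3(BJ)/def2-SVP in the gas phase. Going from electronic energy to free energy (low modes after Grimme, 1 atm) at B3LYP-D3(BJ)/def2-SVP in the gas phase lowers the barrier, counted from the reactant at its lowest located minimum, by 3.0 kcal/mol. The other standard state carries a 31.0 kcal/mol barrier in free energy (harmonic, 1 M) above the reactant at its lowest located minimum at ωB97M-V/def2-TZVP//B3LYP-D3(BJ)/def2-SVP in the gas phase. With the low-mode treatment, that standard state carries a 31.2 kcal/mol barrier in free energy (low modes after Grimme, 1 M) above the reactant at its lowest located minimum at ωB97M-V/def2-TZVP//B3LYP-D3(BJ)/def2-SVP in the gas phase.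

The step ends with a -6.2 kcal/mol reaction energy in electronic energy between the minima at the two ends of the path at ωB97M-V/def2-TZVP//B3LYP-D3(BJ)/def2-SVP in the gas phase. The calculation also has a -12.1 kcal/mol reaction energy in electronic energy between the minima at the two ends of the path at B3LYP-D3(BJ)/def2-SVP in the gas phase. Last comes a -1.5 kcal/mol reaction energy in electronic energy between the separate, relaxed molecules of the two sides at ωB97M-V/def2-TZVP//B3LYP-D3(BJ)/def2-SVP in the gas phase. The blind forecast of -30.0 kcal/mol for the reaction energy in electronic energy between the separate, relaxed molecules of the two sides at ωB97M-V/def2-TZVP//B3LYP-D3(BJ)/def2-SVP in the gas phase came out 28.5 kcal/mol too low.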